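`[CH2:2]=[N+:8]=[N-:6].COC(=O)CN1C(=O)[CH:3]=[CH:7]C1=O`

Student: When diazomethane adds across the double bond of a maleimide, where on the path does the energy peak, and how do the two new bonds stand there?

Tutor: Start with the ring of atoms in which everything happens. It has five members: C2, N8 and N6 come from `[CH2:2]=[N+:8]=[N-:6]`, and C3 and C7 come from `COC(=O)CN1C(=O)[CH:3]=[CH:7]C1=O`. In the three-atom partner, C2 is a methylene end, N8 is the middle nitrogen carrying the formal positive charge, and N6 is the terminal nitrogen carrying the formal negative charge. In the other molecule, C3 and C7 are the two alkene carbons of the imide ring, each next to a carbonyl group, and the imide nitrogen carries a methylene group that leads to a methyl ester.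

Now compare with the product, `COC(=O)CN1C(=O)[C@@H:3]2[CH2:2][N:8]=[N:6][C@@H:7]2C1=O`. C2-C3 forms. N6-C7 forms. C2-N8 drops to a single bond, and C3-C7 drops to a single bond. The two nitrogens are still drawn with a double bond between them, and the formal charges are gone. The new five-membered ring shares the edge between the former alkene carbons with the imide ring.

That leaves your questions in sharper form. How high is the top of the path? Where in the course of the bond changes does it lie? How long are the two forming bonds there, and how long are they near the product end? Do the changes come in one go or in separate phases?

Two conventions before any number: bond orders are Wiberg bond orders in the IAO basis, and energies are given in electronic energy at B3LYP-D3(BJ)/def2-SVP in the gas phase, unless something else is named, and a barrier is counted from the complex of the two partners.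

On the overall course, along the path the bonds change in one stage. As for the position of the top, judged by how far the bond changes have come, the transition state is early.

Look at the two gaps that have to close, from the methylene carbon to one alkene carbon and from the terminal nitrogen to the other, at the top itself: 36% into the stretch of the path in which the bonds change, the electronic energy at B3LYP-D3(BJ)/def2-SVP in the gas phase stands at 9.9 kcal/mol above the complex of the two partners; C2-C3 is 2.15 Å long (bond order 0.40), N6-C7 is 2.37 Å long (0.26).

For the height of that point the calculation gives a barrier of 9.9 kcal/mol in electronic energy above the complex of the two partners at B3LYP-D3(BJ)/def2-SVP in the gas phase. On the same geometries, a second method yields a barrier of 11.1 kcal/mol in electronic energy above the complex of the two partners at ωB97M-V/def2-TZVP//B3LYP-D3(BJ)/def2-SVP in the gas phase.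

You may also ask when each new bond passes the midpoint of its own change. For the carbon-carbon contact, C2-C3 reaches half of its change at 43% of the stretch of the path in which the bonds change; for the nitrogen-carbon contact, N6-C7 reaches half of its change at 59% of that stretch.

What remains is the product end. Keep your eye on the same two distances and on where the energy stands relative to the starting complex: 98% into the stretch of the path in which the bonds change, the electronic energy at B3LYP-D3(BJ)/def2-SVP in the gas phase stands at 21.0 kcal/mol below the complex of the two partners; C2-C3 is 1.56 Å long (bond order 0.95), N6-C7 is 1.64 Å long (0.87).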